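Bonds to make and break, labels as drawn in `CS[C:6](=[S:5])[O:3][C@@H:9]1CC[CH2:8]1>>CS[C:6]([SH:5])=[O:3].C1C[CH:8]=[CH:9]1`: H8-S5 forms, H8-C8 breaks, C9-O3 breaks. The step drawn here, read from left to right, is a Chugaev elimination. Note to self on the left side: the reactant `CS[C:6](=[S:5])[O:3][CH:9]1CC[CH2:8]1` is a cyclobutane ring with O3 on ring carbon C9 and H8 on the neighbouring ring carbon C8. O3 links C9 to C6. C6 is a thiocarbonyl carbon, double-bonded to S5, and it carries a methylthio group. The ring of the transition state has six atoms: H8, C8, C9, O3, C6 and S5. On the right side, C8-C9 rises to a double bond, and the hydrocarbon product is cyclobutene, `[CH:8]1=[CH:9]CC1`. O3-C6 rises to a double bond and C6-S5 drops to a single bond, which gives the second product, `CS[C:6](=[O:3])[SH:5]`: C6 is now a carbonyl carbon, still with its methylthio group, and S5 is a thiol sulfur bearing the former H8.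

Both reaction energies are differences between the separate, relaxed molecules of the two sides, product side less reactant side; the geometries, the harmonic frequencies and the energies all come from one level, B3LYP-D3(BJ)/def2-SVP in the gas phase; throughout this class one molecule becomes two; 298.15 K, every species an ideal gas at 1 atm. This step's reaction energy is 21.1 kcal/mol in electronic energy and 3.7 kcal/mol in free energy: a correction of -17.4 kcal/mol. By itself the entropy term is -13.0 kcal/mol: each of the two products has translation and rotation of its own, where the one reactant had a single share; zero-point energy and thermal enthalpy make up the other -4.4 kcal/mol of the correction. Across all classes, over 8,144 computed steps in which one molecule becomes two (none larger than 24 non-hydrogen atoms), the median of the corrections is -15.1 kcal/mol and four in five fall between -17.1 kcal/mol and -13.3 kcal/mol; so a step of no known class is estimated by its electronic reaction energy less 15.1 kcal/mol, with 2.0 kcal/mol as the margin. That margin comes from the steps counted, most of which lose a small molecule, and does not hold for every class: many steps that split a molecule take off about 18 kcal/mol. -18.1 kcal/mol is the median correction of 152 counted steps of this one class; four in five of them lie from -19.3 kcal/mol to -17.2 kcal/mol; the step told here stands inside that range. To estimate the reaction energy in free energy of a further step of this class, take 18.1 kcal/mol off its electronic reaction energy and allow 1.2 kcal/mol (how far that range reaches from its median); a margin here is on the correction alone, not on the reaction energy's own accuracy. On this step the coarser rule gives 6.0 kcal/mol against 3.7 kcal/mol computed: 2.3 kcal/mol apart, outside the coarser rule's margin of 2.0 kcal/mol. The class's rule yields 21.1 kcal/mol less 18.1 kcal/mol, that is 3.0 kcal/mol, and leaves 0.7 kcal/mol to the computed 3.7 kcal/mol: inside the class's margin of 1.2 kcal/mol; of the two the class's rule lands nearer.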